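`C=N[C:7](N)([C-:9]=[NH2+:6])[C:5](=C)C`

Three carbons make up the ring in which the migration happens here: C7, C9 and C5. In the starting material `C=N[C:7](N)([C-:9]=[NH2+:6])[C:5](=C)C` only two sides of that triangle are bonds. C7 is a carbon with four single bonds. It carries an amino group, the nitrogen of a methylene imine, the isopropenyl group through C5, and C9. C9 is drawn with a negative formal charge and a double bond to N6, which carries the positive one. In the product `C=N/[C:7](N)=[C:9](/[C:5](=C)C)[NH2:6]` the isopropenyl group sits on C9.

So the drawing describes a shift of a carbon group from one atom to its neighbour. C9-C5 forms and C7-C5 breaks. C9-C7 rises to a double bond, and C9-N6 drops to a single bond, which leaves N6 as a plain amino nitrogen and removes both formal charges. The amino group and the imine nitrogen stay on C7 throughout, and the double bond inside the isopropenyl group is drawn the same on both sides.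

For somebody who wants to picture this move, a few questions are open. Where is C5 between its two partners at each point of the way? Does the path go over one hill, or is there a resting place in between? Where along the way does the top lie, and how high is it?

Two conventions come before the numbers. For the energies, unless something else is named, an energy here is an electronic energy at B3LYP-D3(BJ)/def2-SVP in the gas phase, and a barrier is counted from the minimum at the reactant end of the path. For the bonds, the bond orders are of Wiberg's kind, in the IAO basis and the charges are IAO charges.

On the matter of a resting place, the path runs in one stage.

Now follow C5 itself. The thing to watch on the reactant side of the hill is its distance to C9, set against the bond that still ties it to C7. The calculation finds that at 23% of the stretch of the path in which the bonds change the electronic energy at B3LYP-D3(BJ)/def2-SVP in the gas phase is 22.4 kcal/mol above the minimum at the reactant end of the path, with C9-C5 at 1.95 Å (bond order 0.27), C7-C5 at 1.66 Å (0.77).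

Where is the top? By the computed path, the transition state lies at 40% of the stretch of the path in which the bonds change, and judged by how far the bond changes have come, the transition state is central.

Beyond the top the same two distances are again the ones to look at, now with C5 on its way to its new partner. There, at 51% of the stretch of the path in which the bonds change the electronic energy at B3LYP-D3(BJ)/def2-SVP in the gas phase is 25.1 kcal/mol above the minimum at the reactant end of the path, with C9-C5 at 1.65 Å (bond order 0.77), C7-C5 at 1.88 Å (0.40).

Do the two bonds to C5 change together or one after the other? For the new bond, C9-C5 is half changed at 39% of the stretch of the path in which the bonds change. For the old one, C7-C5 is half changed at 45% of that stretch.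

That leaves the height of the hill, the number a chemist asks for when judging a rearrangement. The path's own top gives a barrier of 27.7 kcal/mol in electronic energy above the minimum at the reactant end of the path at B3LYP-D3(BJ)/def2-SVP in the gas phase. Energies taken again on the same structures yield a barrier of 31.3 kcal/mol in electronic energy above the minimum at the reactant end of the path at ωB97M-V/def2-TZVP//B3LYP-D3(BJ)/def2-SVP in the gas phase.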